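`C/[CH:7]=[CH:5]/[CH:3]=[CH2:1].COC(OC)[CH:9]=[O:2]`

Each aldehyde of this series carries the group that varies directly on its carbonyl carbon C9. The diene carries a methyl group on its terminal carbon C7, and its other terminal carbon C1 is an unsubstituted methylene end. The dimethoxymethyl member can stand for the whole set: the diene `C=C/C=C/C` meets the aldehyde `COC(C=O)OC`, as drawn in `C/[CH:7]=[CH:5]/[CH:3]=[CH2:1].COC(OC)[CH:9]=[O:2]>>COC(OC)[C@H:9]1[C@H:7](C)[CH:5]=[CH:3][CH2:1][O:2]1`. Two bonds form in every member, C7-C9 and C1-O2, and the reacting atoms make up a ring of six atoms at the transition state. The product `COC(OC)[C@@H:9]1[O:2][CH2:1][CH:3]=[CH:5][C@H:7]1C` is a six-membered ring holding one oxygen, O2, with the varying group on C9 and the methyl group on C7. On the way there, C5-C3 rises to a double bond. C7-C5 drops to a single bond, C3-C1 drops to a single bond and C9-O2 drops to a single bond.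

The variation sits on C9 itself, a reacting atom, and in all five groups the atom joined to C9 is a carbon. The members can be sorted by what that carbon bears. In the dimethoxymethyl and 1,3-dioxolan-2-yl members it bears two oxygens, open-chain in the first and tied into a five-membered ring in the second. In the difluoromethyl member it bears two fluorines. In the oxazol-2-yl member it is a ring carbon standing between a ring nitrogen and a ring oxygen. In the propyl member it is a methylene group with only carbon and hydrogen around it.

The forecaster reasoned that the barrier would depend on how strongly the group on C9 pulls electron density out of the carbonyl. The forecaster expected that the difluoromethyl group would give the lowest barrier, as the strongest inductive acceptor of the set. The oxazol-2-yl group should come second, with strong induction from its ring carbon and a pi system that could spread the developing charge. The forecaster argued that the two oxygen-bearing groups would withdraw moderately. The forecaster judged that the compact 1,3-dioxolan-2-yl group would give a lower barrier than the dimethoxymethyl group, mistakenly supposing that the latter's lone pairs could partly donate back into the carbonyl, when in fact a saturated carbon keeps them out of conjugation with it. The propyl group would be a weak donor with no heteroatoms, and it should give the highest barrier.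

Unless something else is named, an energy here is an electronic energy at ωB97M-V/def2-TZVP on geometries from B3LYP-D3(BJ)/def2-SVP in the gas phase and a barrier is counted from the separated molecules. The members are compared by their exo transition states, and the endo ones are left out. The blind forecast that the barriers would rise in the order the difluoromethyl member, the oxazol-2-yl member, the 1,3-dioxolan-2-yl member, the dimethoxymethyl member and the propyl member does not hold: in rising order of the barrier in electronic energy above the separated molecules at ωB97M-V/def2-TZVP//B3LYP-D3(BJ)/def2-SVP in the gas phase: the 1,3-dioxolan-2-yl member, 21.5 kcal/mol, and the difluoromethyl member, 22.4 kcal/mol, about the same; the oxazol-2-yl member, 23.7 kcal/mol, and the dimethoxymethyl member, 24.6 kcal/mol, about the same; the propyl member, 29.4 kcal/mol. The spread of the series comes to a range of 7.9 kcal/mol between the lowest and the highest value of the barrier in electronic energy above the separated molecules at ωB97M-V/def2-TZVP//B3LYP-D3(BJ)/def2-SVP in the gas phase in the series.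

Now the energies of the complete reactions. In rising order of the reaction energy in electronic energy between the separate, relaxed molecules of the two sides at ωB97M-V/def2-TZVP//B3LYP-D3(BJ)/def2-SVP in the gas phase: the difluoromethyl member, -31.8 kcal/mol; the 1,3-dioxolan-2-yl member, -30.4 kcal/mol; the dimethoxymethyl member, -28.7 kcal/mol; the oxazol-2-yl member, -26.6 kcal/mol; the propyl member, -25.0 kcal/mol. Does the reaction energy go along with the barrier here?

Among the five members, in every pair that differs in both, the lower barrier in electronic energy above the separated molecules at ωB97M-V/def2-TZVP//B3LYP-D3(BJ)/def2-SVP in the gas phase goes with the lower reaction energy between the separate, relaxed molecules of the two sides.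

Next comes the transition state itself. Bond orders are Wiberg bond orders in the IAO basis, at B3LYP-D3(BJ)/def2-SVP. How far have the two forming bonds come? On average the two forming bonds stand at 39% of their change in bond order at the transition state of the difluoromethyl member, and the transition state of the difluoromethyl member is early. For the two members with two oxygens on the attached carbon, on average the two forming bonds stand at 41% of their change in bond order at the transition state of the 1,3-dioxolan-2-yl member, and on average the two forming bonds stand at 42% of their change in bond order at the transition state of the dimethoxymethyl member. On average the two forming bonds stand at 42% of their change in bond order at the transition state of the propyl member, and on average the two forming bonds stand at 43% of their change in bond order at the transition state of the oxazol-2-yl member. The transition state of the dimethoxymethyl member is central, and the transition state of the 1,3-dioxolan-2-yl member is central. Likewise, the transition state of the propyl member is central, and the transition state of the oxazol-2-yl member is central. Taken bond by bond in the oxazol-2-yl ring case, C7-C9 stands at 40% of its change in bond order at the transition state of the oxazol-2-yl member, and C1-O2 stands at 46% of its change in bond order.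

One measure of how evenly the two bonds change is the synchronicity. The calculation arrives at a synchronicity of 0.91 at the transition state of the difluoromethyl member, a synchronicity of 0.92 at the transition state of the dimethoxymethyl member and a synchronicity of 0.92 at the transition state of the 1,3-dioxolan-2-yl member. The two remaining members show a synchronicity of 0.93 at the transition state of the oxazol-2-yl member and a synchronicity of 0.96 at the transition state of the propyl member.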